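`CCCc1ccc([N:7]2[CH2:9][C:6]2(C#N)C#N)cc1`

N7 carries a phenyl ring with a propyl group at its para position. C6 carries two cyano groups. C9 is a bare methylene end. I count the ring of the reactant next: it has three atoms, one nitrogen and two carbons. I write the step out in full: `CCCc1ccc([N:7]2[CH2:9][C:6]2(C#N)C#N)cc1>>CCCc1ccc([N+:7](=[CH2:9])[C-:6](C#N)C#N)cc1`. As drawn, from left to right, this step is a ring opening of an aziridine to an azomethine ylide. C6-C9 breaks. N7-C9 rises to a double bond. As drawn, the product has a positive charge on N7 and a negative charge on C6.

Before any number, I ask what the structures alone would suggest. The forecaster reasoned that the two cyano groups would spread the negative charge at C6. It mistakenly expected the aryl ring to share the positive charge on N7, but N7 has a full octet, so resonance cannot carry that charge into the ring. From that mistaken premise, the forecaster reasoned that both ends of the open form would be stabilized, though only the C6 end carries stabilizing groups. It expected a barrier beneath that of an unsubstituted aziridine opening. The forecaster judged that opening the ring would repay less than separating the charges would cost. The product should therefore lie above the reactant, though the cyano groups should soften that climb. It expected the barrier to exceed the reaction energy.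

I need an energy now, and energies are given in electronic energy at ωB97M-V/def2-TZVP//B3LYP-D3(BJ)/def2-SVP in the gas phase, unless something else is named, and a barrier is counted from the reactant at its lowest located minimum. For the saddle point, the calculation arrives at a 32.2 kcal/mol barrier in electronic energy above the reactant at its lowest located minimum at ωB97M-V/def2-TZVP//B3LYP-D3(BJ)/def2-SVP in the gas phase. The blind forecast of 28.0 kcal/mol for the barrier in electronic energy above the reactant at its lowest located minimum at ωB97M-V/def2-TZVP//B3LYP-D3(BJ)/def2-SVP in the gas phase was 4.2 kcal/mol too low.

I commit to that bare figure and go on through the other kinds of energy. Zero-point energy comes first, and I write down a 30.8 kcal/mol barrier in electronic energy with zero-point energy above the reactant at its lowest located minimum at ωB97M-V/def2-TZVP//B3LYP-D3(BJ)/def2-SVP in the gas phase. Enthalpy is next, with a 30.8 kcal/mol barrier in enthalpy above the reactant at its lowest located minimum at ωB97M-V/def2-TZVP//B3LYP-D3(BJ)/def2-SVP in the gas phase. The free energy of activation is the gap in free energy between the transition state and the reactant, the quantity that enters the rate constant of a step. Here I find a 30.5 kcal/mol barrier in free energy (harmonic, 1 atm) above the reactant at its lowest located minimum at ωB97M-V/def2-TZVP//B3LYP-D3(BJ)/def2-SVP in the gas phase. Turning to the low modes, I have a 30.6 kcal/mol barrier in free energy (low modes after Grimme, 1 atm) above the reactant at its lowest located minimum at ωB97M-V/def2-TZVP//B3LYP-D3(BJ)/def2-SVP in the gas phase. Switching the standard state, I get a 30.5 kcal/mol barrier in free energy (harmonic, 1 M) above the reactant at its lowest located minimum at ωB97M-V/def2-TZVP//B3LYP-D3(BJ)/def2-SVP in the gas phase. The last variant is a 30.6 kcal/mol barrier in free energy (low modes after Grimme, 1 M) above the reactant at its lowest located minimum at ωB97M-V/def2-TZVP//B3LYP-D3(BJ)/def2-SVP in the gas phase.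

Where does the count start? I take the path's own reactant end as a second zero, and there I read a 32.2 kcal/mol barrier in electronic energy above the minimum at the reactant end of the path at ωB97M-V/def2-TZVP//B3LYP-D3(BJ)/def2-SVP in the gas phase.

Now I go to where the step leads. The step has a reaction energy in electronic energy between the minima at the two ends of the path at ωB97M-V/def2-TZVP//B3LYP-D3(BJ)/def2-SVP in the gas phase that comes to 6.1 kcal/mol. I also note a reaction energy in electronic energy between the minima at the two ends of the path at B3LYP-D3(BJ)/def2-SVP in the gas phase that comes to -2.0 kcal/mol. I then take a reaction energy in electronic energy between the separate, relaxed molecules of the two sides at ωB97M-V/def2-TZVP//B3LYP-D3(BJ)/def2-SVP in the gas phase that comes to 5.8 kcal/mol. The blind forecast of 13.0 kcal/mol for the reaction energy in electronic energy between the separate, relaxed molecules of the two sides at ωB97M-V/def2-TZVP//B3LYP-D3(BJ)/def2-SVP in the gas phase was 7.2 kcal/mol too high.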